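Start with what the drawing itself shows: `C[C@:2]1([CH:6]=O)[CH:4]=[CH:9][CH:3]=[C:7]1C1CCC1>>C[C:2]1=[CH:4][CH:9]=[CH:3][C@@:7]1(C1CCC1)[CH:6]=O` On the left, C2 carries a methyl group and the formyl carbon C6, and its ring neighbour C7 carries a cyclobutyl group. On the right, C7 carries the cyclobutyl group and C6, and C2 keeps its methyl group. The step drawn here, read from left to right, is a [1,5]-sigmatropic shift of an acyl group around a cyclopentadiene ring. The C6-C2 bond breaks and the C6-C7 bond forms. C2-C4 rises to a double bond, C3-C9 rises to a double bond, C7-C3 drops to a single bond and C9-C4 drops to a single bond.

What should all this cost? The forecaster reasoned that the formyl carbon could use its pi system on the way across and that the step should be much easier than for a simple alkyl group. It expected a barrier above what a migrating hydrogen would need. The forecaster judged that two quaternary ring ends would add some cost. And the end point? The forecaster reasoned that both sides carried a conjugated diene and that the electronic difference should be small. It expected the cyclobutyl group to sit less comfortably on a tetrahedral carbon beside the formyl group. The forecaster concluded that the product should lie slightly above the reactant.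

Before any height means anything, its terms must be fixed: barriers are counted from the reactant at its lowest located minimum; unless something else is named they are given in electronic energy, in the gas phase, at ωB97M-V/def2-TZVP//B3LYP-D3(BJ)/def2-SVP. On those terms the calculation arrives at a barrier of 28.8 kcal/mol in electronic energy above the reactant at its lowest located minimum at ωB97M-V/def2-TZVP//B3LYP-D3(BJ)/def2-SVP in the gas phase. On the height of this climb, the blind forecast of 23.0 kcal/mol for the barrier in electronic energy above the reactant at its lowest located minimum at ωB97M-V/def2-TZVP//B3LYP-D3(BJ)/def2-SVP in the gas phase lies 5.8 kcal/mol under the calculated value.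

What becomes of that number once vibrations enter? Zero-point energy brings a barrier of 27.4 kcal/mol in electronic energy with zero-point energy above the reactant at its lowest located minimum at ωB97M-V/def2-TZVP//B3LYP-D3(BJ)/def2-SVP in the gas phase. Enthalpy brings a barrier of 27.2 kcal/mol in enthalpy above the reactant at its lowest located minimum at ωB97M-V/def2-TZVP//B3LYP-D3(BJ)/def2-SVP in the gas phase. The free energy of activation is the difference in free energy between the saddle point and the reactant, the quantity that enters the rate of a step. Here that quantity comes to a barrier of 28.0 kcal/mol in free energy (harmonic, 1 atm) above the reactant at its lowest located minimum at ωB97M-V/def2-TZVP//B3LYP-D3(BJ)/def2-SVP in the gas phase. Do the low modes matter? Their treatment yields a barrier of 27.7 kcal/mol in free energy (low modes after Grimme, 1 atm) above the reactant at its lowest located minimum at ωB97M-V/def2-TZVP//B3LYP-D3(BJ)/def2-SVP in the gas phase. And the standard state? The harmonic treatment there yields a barrier of 28.0 kcal/mol in free energy (harmonic, 1 M) above the reactant at its lowest located minimum at ωB97M-V/def2-TZVP//B3LYP-D3(BJ)/def2-SVP in the gas phase, and the low-mode treatment yields a barrier of 27.7 kcal/mol in free energy (low modes after Grimme, 1 M) above the reactant at its lowest located minimum at ωB97M-V/def2-TZVP//B3LYP-D3(BJ)/def2-SVP in the gas phase.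

From where else can the count start? The minimum at the reactant end of the path is a starting point of its own, with a barrier of 24.5 kcal/mol in electronic energy above the minimum at the reactant end of the path at ωB97M-V/def2-TZVP//B3LYP-D3(BJ)/def2-SVP in the gas phase.

Where does the step lead? The calculation finds a -1.2 kcal/mol reaction energy in electronic energy between the minima at the two ends of the path at ωB97M-V/def2-TZVP//B3LYP-D3(BJ)/def2-SVP in the gas phase. A second level has a -1.3 kcal/mol reaction energy in electronic energy between the minima at the two ends of the path at B3LYP-D3(BJ)/def2-SVP in the gas phase. The separate molecules show a -0.3 kcal/mol reaction energy in electronic energy between the separate, relaxed molecules of the two sides at ωB97M-V/def2-TZVP//B3LYP-D3(BJ)/def2-SVP in the gas phase. The blind forecast of 1.5 kcal/mol for the reaction energy in electronic energy between the separate, relaxed molecules of the two sides at ωB97M-V/def2-TZVP//B3LYP-D3(BJ)/def2-SVP in the gas phase lies 1.8 kcal/mol over the calculated value and counts as a hit.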